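`CC(=O)OC[N+:1]([BH-:9](C)C)=[CH2:6]>>CC(=O)OC[N:1]([B:9](C)C)[CH3:6]`

`C[BH-:9](C)[N+:1](c1ccco1)=[CH2:6]>>C[B:9](C)[N:1](c1ccco1)[CH3:6]`

The two reactions shown share their class: either one, taken from left to right as drawn, is a hydride shift from boron to carbon in the Lewis adduct of a borane and an imine.

One group on N1 separates the two structures: the acetoxymethyl member carries an acetoxymethyl group on that atom, and the 2-furyl member carries a furan ring. On the left-hand side of each reaction stands one molecule with two formal charges, plus on N1 and minus on B9. N1 is double-bonded to the methylene carbon C6, and B9 bears the hydrogen H9. On the right-hand side stands one neutral molecule. The bond it has and the left-hand side lacks is H9-C6, which turns C6 into a methyl carbon. The bond that is gone is B9-H9, and C6-N1 drops to a single bond. In both members the varied group stands on N1 on each side of the reaction, so it sits on an atom whose bonds change and next to B9 and C6. In the acetoxymethyl member a methylene carbon links N1 to the ester oxygen, which stands two bonds from N1. In the 2-furyl member a ring carbon is bonded to N1, and the ring oxygen is bonded to that carbon.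

The structures of reactants and products were optimised once, in the gas phase, and both media use them; one definition serves both members: right-hand side less left-hand side, taken between the reactant and the product, each at its lowest located minimum; the level B3LYP-D3(BJ)/def2-SVP and electronic energy are common to the four reaction energies; two reaction energies within 1.0 kcal/mol of each other are too close to call; otherwise the more negative one is named as the lower.

The reaction energies in the gas phase are -39.8 kcal/mol (the acetoxymethyl member) and -37.3 kcal/mol (the 2-furyl member): the acetoxymethyl member is lower in reaction energy by 2.5 kcal/mol.

For the reaction energy in a conductor-like polarizable continuum model of toluene the calculation returns -37.0 kcal/mol for the acetoxymethyl member and -35.3 kcal/mol for the 2-furyl member: the acetoxymethyl member is lower in reaction energy by 1.7 kcal/mol.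

Run the 2-furyl member's reaction forwards and the acetoxymethyl member's backwards, on paper: the energy of that exchange is the 2-furyl member's reaction energy less the acetoxymethyl member's.

Putting the conductor-like model of toluene in place of the gas phase shifts the acetoxymethyl member's reaction energy by +2.8 kcal/mol and the 2-furyl member's by +2.0 kcal/mol; with its sign, the difference is +2.5 kcal/mol before and +1.7 kcal/mol after the change, 0.8 kcal/mol apart.

The count for this class covers 115 pairs built from 80 reactions: the median shift of a reaction energy is 3.0 kcal/mol in size, the median change of a difference 0.4 kcal/mol; eight in ten differences change by 0.6 kcal/mol or less; for the 79 pairs that can be ranked in the gas phase, the ranking in the conductor-like model of toluene is the same in 72, reversed in none and too close to call in 7; this pair was itself counted.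

If the pair is a new one of this class, the difference in the conductor-like model of toluene can be put equal to the one in the gas phase, a rule that is off by 0.6 kcal/mol or less eight times out of ten; in 72 of the 79 ranked pairs the lower member stays the same; the 0.4 kcal/mol of a difference compares with 3.0 kcal/mol for a reaction energy on its own: at least double; what is measured is the change of medium, not the error of the continuum model.

For this pair the rule is off by 0.8 kcal/mol, a miss outside the 0.6 kcal/mol that covers eight pairs in ten; in the gas phase as in the conductor-like model of toluene, the lower reaction energy belongs to the acetoxymethyl member.

How often such an estimate holds was counted on some computed cases of the class; for further cases it may hold less often.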